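In `CC/[CH:4]=[N+:1](/C)[O-:7].COC(=O)[CH:2]=[CH2:9]>>CC[C@@H:4]1[N:1](C)[O:7][C@H:2](C(=O)OC)[CH2:9]1` I have to make C4-C9 and O7-C2. C4-N1 drops to a single bond, and C9-C2 drops to a single bond. No bond is lost outright. The atoms C4, N1, O7, C2 and C9 end up in one ring.

Now the partners. The dipole `CC/[CH:4]=[N+:1](/C)[O-:7]` brings C4, N1 and O7. N1 carries the positive formal charge, O7 the negative one. The alkene is `COC(=O)[CH:2]=[CH2:9]` in the methoxycarbonyl member and `CC(=O)N[CH:2]=[CH2:9]` in the acetamido member. C9 is the methylene end in both. C2 holds the group that varies. In the methoxycarbonyl member a carbonyl carbon is bound to C2; in the acetamido member a nitrogen is. C2 gains a bond, O7-C2. The change therefore sits directly on a reacting atom.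

I have three questions. How high is each barrier? Which new bond has come further in each member? Where does the charge go?

I fix the terms for energies. Unless something else is named, barriers are counted from the separated molecules and given in electronic energy, in the gas phase, at ωB97M-V/def2-TZVP//B3LYP-D3(BJ)/def2-SVP. In the calculation, going from the methoxycarbonyl member to the acetamido member raises the barrier in electronic energy above the separated molecules at ωB97M-V/def2-TZVP//B3LYP-D3(BJ)/def2-SVP in the gas phase by 4.4 kcal/mol, from 9.7 kcal/mol to 14.1 kcal/mol.

Now I look inside each transition state. By bond order is meant the Wiberg bond order in the IAO basis, by charge the IAO charge, at B3LYP-D3(BJ)/def2-SVP. I start with O7-C2, the bond that ends on the carbon with the group. Its partner is C4-C9. Which of the two has come further? C4-C9 is further along than O7-C2 at the transition state of the methoxycarbonyl member, and at the transition state of the acetamido member, C4-C9 is further along than O7-C2. Where on the path do these structures stand? The transition state is early in both members. I check the overall progress next. The two members are about the same in the mean share of their change in bond order that the two forming bonds have made, the charge on C4 and the synchronicity, all at the transition state.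

I turn to the charges, starting at the atom that carries the group. The charge on C2 at the transition state of the acetamido member, 0.00 e, is more positive than that at the transition state of the methoxycarbonyl member, -0.16 e. Then comes its alkene neighbour. The charge on C9 at the transition state of the acetamido member, -0.34 e, is more negative than that at the transition state of the methoxycarbonyl member, -0.29 e.

Where does the step end? The reaction energy in electronic energy between the separate, relaxed molecules of the two sides at ωB97M-V/def2-TZVP//B3LYP-D3(BJ)/def2-SVP in the gas phase for the methoxycarbonyl member, -30.1 kcal/mol, is higher than that for the acetamido member, -34.4 kcal/mol. I return to the two barriers at the geometry's own level: the barrier in electronic energy above the separated molecules at B3LYP-D3(BJ)/def2-SVP in the gas phase for the methoxycarbonyl member, 3.2 kcal/mol, is lower than that for the acetamido member, 8.1 kcal/mol.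

One atom remains, the oxygen that attacks C2. The charge on O7 at the transition state of the acetamido member, -0.49 e, is more negative than that at the transition state of the methoxycarbonyl member, -0.42 e. Does the charge on O7 go along with the barrier here?

In this pair the lower barrier in electronic energy above the separated molecules at ωB97M-V/def2-TZVP//B3LYP-D3(BJ)/def2-SVP in the gas phase goes with the less negative charge on O7 at the transition state.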